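What could a forecaster see here, and what not? It had the drawn structures, the bonds that change, the level, the medium and the question; it had no number of the calculation.

The step as drawn is `CC(C)/[CH:4]=[N+:9](/C)[CH2-:6].FC[C:2]#[CH:3]>>CC(C)[C@H:4]1[N:9](C)[CH2:6][C:2](CF)=[CH:3]1`. As drawn, from left to right, this step is a 1,3-dipolar cycloaddition of an azomethine ylide to an alkyne. Partner A is `[CH2-:6]/[N+:9](C)=[CH:4]\C(C)C`, which bears C4, C6 and N9, and partner B is `[CH:3]#[C:2]CF`, which bears C2 and C3.

What does the drawing settle by itself? In partner A, N9 carries the positive charge and stands between C4 and C6. C6 is a methylene end with the negative charge, C4 bears the isopropyl group, and N9 bears a methyl group. In partner B, C3 is the terminal alkyne carbon and C2 bears the fluoromethyl group. Two bonds form, C4-C3 and C6-C2, and C4-N9 drops to a single bond. C3-C2 is drawn triple on the left and double on the right. The product holds a ring of five atoms: C4, N9, C6, C2 and C3. What the drawing leaves open is how high the barrier stands, how long the two new bonds are at the transition state, and where that point lies between the complex of the two partners and the product.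

The forecaster reasoned that partner A had no conjugating group and would be a high-lying, strongly nucleophilic dipole. It judged the fluoromethyl group a weak acceptor and expected a small frontier-orbital gap. The forecaster concluded that the addition should be fast, with a low barrier above the complex. C6 was thought to be the unsubstituted and more carbanion-like end, so C6-C2 should be the shorter of the two new bonds. The isopropyl group on C4 was expected to push C3 away and to leave C4-C3 the longer. The forecaster inferred an early transition state from a strongly exothermic step and slight bending of the alkyne.

Now each of these has to be tested. Is there a saddle point that carries both new bonds at all? The optimised structure has a single imaginary frequency of 223i cm-1, and along the path the bonds change in one stage. Does that mode really stretch both of them? C4-C3 makes up 52% of the stretching of the two forming bonds in the imaginary mode, and C6-C2 makes up 48% of the stretching of the two forming bonds in the imaginary mode.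

How long are the two bonds at that point, and against what should the lengths be read? For scale, the finished ring has a C4-C3 distance of 1.51 Å at the product end of the path and a C6-C2 distance of 1.51 Å. The saddle point has a C4-C3 distance of 2.51 Å at the transition state. The forecast of 2.35 Å for C4-C3 was 0.16 Å too short. The other new bond has a C6-C2 distance of 2.59 Å. The forecast of 2.20 Å for C6-C2 was 0.39 Å too short. Set side by side, C4-C3 at the transition state, 2.51 Å, is shorter than C6-C2, 2.59 Å. The forecast that C6-C2 would be the shorter of the two new bonds does not hold.

Distances alone leave a doubt, though: how much bonding stands behind them? By bond order is meant the Wiberg bond order in the IAO basis, by charge the IAO charge, at B3LYP-D3(BJ)/def2-SVP. The calculation finds C4-C3 with a bond order of 0.20 at the transition state and C6-C2 with a bond order of 0.17. The bonds of the two partners stand at C4-N9 with a bond order of 1.35, C6-N9 with a bond order of 1.33 and C3-C2 with a bond order of 2.65. What fraction of the whole change is that? C4-C3 stands at 16% of its change in bond order, and C6-C2 stands at 14% of its change in bond order. On average the two forming bonds stand at 15% of their change in bond order, with a synchronicity of 0.93 at the transition state. At the transition state, C4-C3 and C6-C2 are about equally far along. On the place of this point along the path, the blind forecast that the transition state would be early holds: this is an early transition state.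

What happens meanwhile at the two alkyne carbons? C3 carries -0.22 e on C3 at the reactant end of the path and -0.25 e on C3 at the transition state. C2 carries -0.05 e on C2 at the reactant end of the path and -0.08 e on C2 at the transition state.

The energies come next, and they need a convention. Unless the sentence names something else, read every energy as electronic energy at ωB97M-V/def2-TZVP on geometries from B3LYP-D3(BJ)/def2-SVP in the gas phase and every barrier as measured from the complex of the two partners. What does it cost to bring each partner into its shape at the saddle point? The electronic distortion energy of partner A at B3LYP-D3(BJ)/def2-SVP in the gas phase, 4.7 kcal/mol, and that of partner B, 4.8 kcal/mol, are about the same. What stands against that cost? The two bent partners show an electronic interaction energy of -15.2 kcal/mol between the two distorted partners at the transition state at B3LYP-D3(BJ)/def2-SVP in the gas phase.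

Which frontier orbitals lie within reach of each other? Partner A has the HOMO of partner A at -4.1 eV at B3LYP-D3(BJ)/def2-SVP and the LUMO of partner A at 0.0 eV at B3LYP-D3(BJ)/def2-SVP. Partner B has the HOMO of partner B at -7.8 eV at B3LYP-D3(BJ)/def2-SVP and the LUMO of partner B at 0.1 eV at B3LYP-D3(BJ)/def2-SVP. The gap from the HOMO of partner B to the LUMO of partner A at B3LYP-D3(BJ)/def2-SVP, 7.8 eV, is larger than the gap from the HOMO of partner A to the LUMO of partner B at B3LYP-D3(BJ)/def2-SVP, 4.3 eV.

And the two ends of the path? This step comes with a reaction energy of -82.5 kcal/mol at ωB97M-V/def2-TZVP//B3LYP-D3(BJ)/def2-SVP in the gas phase, in electronic energy, between the minima at the two ends of the path.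

One question remains: how high is the saddle point above the complex? The climb comes out as a 2.8 kcal/mol barrier at ωB97M-V/def2-TZVP//B3LYP-D3(BJ)/def2-SVP in the gas phase, in electronic energy, above the complex of the two partners. The blind forecast of 9.0 kcal/mol for the barrier in electronic energy above the complex of the two partners at ωB97M-V/def2-TZVP//B3LYP-D3(BJ)/def2-SVP in the gas phase was 6.2 kcal/mol too high.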